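Around the reacting atoms of `CS[C:4](=[S:3])[O:9][c:1]1ccccc1COC(C)=O>>CS[C:4]([S:3][c:1]1ccccc1COC(C)=O)=[O:9]` sit a methylthio group on C4 and, on the ring carbon beside C1, an acetoxymethyl group. As drawn, from left to right, this step is a 1,3 shift of an aryl group from oxygen to sulfur in O-aryl thiono compounds. The acetoxymethyl group is a plain ester of acetic acid: its methylene carbon stands on the benzene ring, and its oxygen carries the acetyl group. The left-hand molecule is a dithiocarbonate attached to that ring through oxygen. Its central carbon, C4, has three partners: S3 through a double bond, O9 through a single bond, and the sulfur of the methylthio group. O9 links C4 to the ring at C1, and S3 is bonded to C4 alone. The right-hand molecule is an isomer of the left-hand one and again a dithiocarbonate, now with two sulfurs and one oxygen on C4. There C4 carries O9 through a double bond, and O9 has no other partner. S3 bridges C4 and the ring carbon C1. C1 is an aromatic carbon with no hydrogen on either side; its one partner outside the ring is O9 on the left and S3 on the right. At C1, one bond forms and one breaks: C1-S3 is the new bond, and C1-O9 is lost. Within the dithiocarbonate unit, O9-C4 rises to a double bond and C4-S3 drops to a single bond. Electronic energies in the gas phase are used throughout; by reaction energy is meant the difference between the reactant and the product, each at its lowest located minimum; one set of geometries, optimised at B3LYP-D3(BJ)/def2-SVP, serves both levels. This step's reaction energy is -11.6 kcal/mol at B3LYP-D3(BJ)/def2-SVP and -13.7 kcal/mol at ωB97M-V/def2-TZVP: the reaction energy shifts by -2.1 kcal/mol. Within the class, over 253 counted steps, the same change of level shifts the reaction energy by -1.4 kcal/mol in the median, by -1.9 kcal/mol to -1.0 kcal/mol in eight of ten; among those counted, this step lies under that span. For a further step in this class, the estimate of the reaction energy at ωB97M-V/def2-TZVP is the value at B3LYP-D3(BJ)/def2-SVP less 1.4 kcal/mol, give or take 0.5 kcal/mol, as far as that span reaches from the median; it is the shift's spread that the margin measures: how near either level comes to the true value is another matter. This step by the rule: -11.6 kcal/mol less 1.4 kcal/mol comes to -13.0 kcal/mol; the calculation at ωB97M-V/def2-TZVP has -13.7 kcal/mol, a gap of 0.7 kcal/mol, outside the margin; the rule aside, 2.1 kcal/mol separates the value at B3LYP-D3(BJ)/def2-SVP from the value at ωB97M-V/def2-TZVP.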